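`O=c1o[c:5](C(F)(F)F)[cH:4][cH:7][cH:1]1.OC[C:9]#[CH:2]>>O=C1O[C@@:5]2(C(F)(F)F)[CH:4]=[CH:7][C@@H:1]1[CH:2]=[C:9]2CO`

`C[c:5]1oc(=O)[cH:1][cH:7][cH:4]1.OC[C:9]#[CH:2]>>C[C@@:5]12OC(=O)[C@@H:1]([CH:7]=[CH:4]1)[CH:2]=[C:9]2CO`

Taken from left to right as drawn, each of the two reactions is a Diels-Alder reaction of a 2-pyrone with an alkyne.

The alkyne is common to the trifluoromethyl member and the methyl member: on the left-hand side of both stands the same terminal alkyne, with C2 as its bare end and a hydroxymethyl group on C9. The pyrone ring beside it is common as well, with the ring oxygen between the carbonyl carbon and C5, and then C4, C7 and C1 leading back round to the carbonyl carbon. On the right-hand side of each reaction stands one bicyclic lactone, in which C1 and C5 are the bridgeheads, linked by three bridges of two atoms each: the lactone unit, the pair C7 and C4, and the pair C2 and C9.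

The right-hand side has two bonds that the left-hand side has not, C1-C2 and C5-C9, and these tie the two alkyne carbons to the ring. No bond is gone altogether. C2-C9, a triple bond on the left, is a double bond on the right. C1-C7 drops to a single bond, C4-C5 drops to a single bond, and C7-C4 rises to a double bond.

The one group that is changed sits on C5: a trifluoromethyl group in the trifluoromethyl member, a methyl group in the methyl member. On the left it stands on this ring carbon, next to the ring oxygen. On the right it stands on the same carbon, now a bridgehead bonded to the ring oxygen, C4 and C9. On both sides, then, the group stands directly on an atom whose bonds change, and C1 lies across the ring from it.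

What is compared throughout is the electronic reaction energy in the gas phase; at neither level is a structure relaxed again: reactants and products stand as optimised at B3LYP-D3(BJ)/def2-SVP; a reaction energy is, for both members, the difference between the separate, relaxed molecules of the two sides, left-hand side subtracted from right-hand side; two reaction energies within 1.0 kcal/mol of each other are too close to call; otherwise the more negative one is named as the lower.

At B3LYP-D3(BJ)/def2-SVP the trifluoromethyl member shows a reaction energy of -40.7 kcal/mol, the methyl member one of -37.4 kcal/mol; the difference comes to 3.3 kcal/mol, and the lower value belongs to the trifluoromethyl member.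

At B3LYP-D3(BJ)/def2-TZVP, -31.9 kcal/mol is computed as the reaction energy of the trifluoromethyl member, -29.6 kcal/mol as that of the methyl member, so that the trifluoromethyl member lies 2.3 kcal/mol lower.

On paper, the methyl member's reaction forwards and the trifluoromethyl member's backwards add up to an exchange, whose energy is the methyl member's reaction energy less the trifluoromethyl member's.

On going from B3LYP-D3(BJ)/def2-SVP to B3LYP-D3(BJ)/def2-TZVP the reaction energy of the trifluoromethyl member shifts by +8.8 kcal/mol, the one of the methyl member by +7.8 kcal/mol; with its sign, the difference is +3.3 kcal/mol before and +2.3 kcal/mol after the change, 1.0 kcal/mol apart.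

For this class the count runs over 550 pairs, which draw on 320 reactions: by size, reaction energies shift by 7.0 kcal/mol in the median and differences change by 0.6 kcal/mol; eight in ten differences change by no more than 1.0 kcal/mol; 430 pairs can be ranked at B3LYP-D3(BJ)/def2-SVP, and at B3LYP-D3(BJ)/def2-TZVP the ranking is unchanged in 391, reversed in none and lost, as too close, in 39; the pairs counted for the class include this pair.

Given a further pair from this class, take the difference as it stands at B3LYP-D3(BJ)/def2-SVP and use that value at B3LYP-D3(BJ)/def2-TZVP: eight pairs out of ten stay within 1.0 kcal/mol; the lower member stays the lower in 391 of 430 pairs that can be ranked; a difference changes by 0.6 kcal/mol in the median, a reaction energy on its own shifts by 7.0 kcal/mol: at least twice as much; whether either level is right in itself, these counts do not say.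

This pair: a change of 1.0 kcal/mol in the difference, within the 1.0 kcal/mol that covers eight pairs in ten; and the trifluoromethyl member keeps the lower reaction energy from B3LYP-D3(BJ)/def2-SVP to B3LYP-D3(BJ)/def2-TZVP.

How often such an estimate holds was counted on some computed cases of the class; for further cases it may hold less often.

The reaction energies are better taken from ωB97M-V/def2-TZVP, which on the same geometries gives -42.2 kcal/mol for the trifluoromethyl member and -38.9 kcal/mol for the methyl member.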